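`COc1ccc([CH:5]=[N+:9]=[N-:4])cc1.C[C:2]#[C:7]Br`

Let us begin with the ring in which the bonds change, a ring of five reacting atoms: C5, N9, N4, C7 and C2. Three of these atoms come from `COc1ccc([CH:5]=[N+:9]=[N-:4])cc1`. C5 carries the methoxyphenyl group and a hydrogen, N9 is the central nitrogen with the formal positive charge, and N4 is the terminal nitrogen with the formal negative charge. The other two atoms come from `C[C:2]#[C:7]Br`. C2 carries the methyl group, C7 carries the bromine, and a triple bond joins them.

Now we write the product next to them, `COc1ccc([C@@H:5]2[N:9]=[N:4][C:7](Br)=[C:2]2C)cc1`. Two bonds form, C5-C2 and N4-C7, and the ring closes. C5-N9 drops to a single bond. C2-C7 is a triple bond in the reactant and a double bond in the product, with the bromine on C7 and the methyl group on C2.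

What is open? We have four questions on the board. Where along the path does the transition state lie? How high is it? Do the two new bonds change together, or one after the other? And how many stages does the path have?

We need two conventions for the walk along the path. What follows is electronic energy at B3LYP-D3(BJ)/def2-SVP in the gas phase wherever nothing else is named, with each barrier counted from the complex of the two partners. For the bonds, by bond order is meant the Wiberg bond order in the IAO basis, by charge the IAO charge.

We start from the reactant end and look for the place of the transition state. The transition state comes at 31% of the stretch of the path in which the bonds change. Judged by how far the bond changes have come, the transition state is early.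

Let us mark the gap between C5 and C2 and the gap between N4 and C7 on the board, and write the energy beside them. In the calculation, at 31% of the stretch of the path in which the bonds change the electronic energy at B3LYP-D3(BJ)/def2-SVP in the gas phase is 19.4 kcal/mol above the complex of the two partners, with C5-C2 at 2.33 Å (bond order 0.25), N4-C7 at 2.28 Å (0.25).

What does the climb come to? The calculation gives a 19.4 kcal/mol barrier in electronic energy above the complex of the two partners at B3LYP-D3(BJ)/def2-SVP in the gas phase. Beside it we set a 21.3 kcal/mol barrier in electronic energy above the complex of the two partners at ωB97M-V/def2-TZVP//B3LYP-D3(BJ)/def2-SVP in the gas phase.

We go on past the saddle point, and our attention turns to the two new bonds, each taken on its own. Along the computed path, C5-C2 reaches half of its change at 48% of the stretch of the path in which the bonds change. For the second new bond, N4-C7 reaches half of its change at 54% of that stretch.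

Then we come to the question of stages, with the whole path in view. The path has a single stage.

That leaves the product end, where we look at the closed ring of five atoms and at the energy there. Near the end of the computed path, at 97% of the stretch of the path in which the bonds change the electronic energy at B3LYP-D3(BJ)/def2-SVP in the gas phase is 33.2 kcal/mol below the complex of the two partners, with C5-C2 at 1.59 Å (bond order 0.94), N4-C7 at 1.55 Å (0.98).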